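`C1(c2ccccc2)(CC1)C(=O)N(C[CH:7]=[CH2:1])c1c(ccc(Cl)[c:2]1)-n1ncnc1`

The aryl carbon C2, drawn with the unpaired electron, has the chlorine-bearing ring carbon on one side and the nitrogen-bearing ring carbon on the other; the triazole ring sits on the next ring carbon beyond the nitrogen-bearing one. The nitrogen carries a carbonyl group, which joins it to a cyclopropane ring bearing a phenyl group, and an allyl group, whose methylene is bonded to C7, itself doubly bonded to the terminal carbon C1: `C1(c2ccccc2)(CC1)C(=O)N(C[CH:7]=[CH2:1])c1c(ccc(Cl)[c:2]1)-n1ncnc1>>O=C(N1C[C@@H:7]([CH2:1])[c:2]2c(Cl)ccc(-n3ncnc3)c21)C1(CC1)c1ccccc1`.

The drawing shows a five-membered ring closure by an aryl radical on an allyl group.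

Comparing the two drawings, C7-C2 forms and C1-C7 becomes single. No bond is drawn as breaking. In the product, C1 is a methylene carbon outside the new ring and carries the unpaired electron.

What the drawings leave open is geometry and energy. How far apart are C7 and C2 in the transition structure, and how much has C1-C7 stretched there? In the calculation, the reactant has C1-C7 of length 1.32 Å in the path's first minimum. The optimised transition state has C7-C2 at 2.30 Å at the saddle point, alongside C1-C7 measuring 1.34 Å at the transition state. The computed product has C7-C2 of length 1.52 Å at the path's product end, alongside C1-C7 measuring 1.48 Å at the end of the path.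

Two questions remain: how high is the barrier, and where does the step finish? On the energies, values are gas-phase free energy (1 atm, 298 K, Grimme's treatment of low modes), measured from the reactant-side minimum. Geometries and energies were obtained with the neural network potential OrbMol v2. For this ring closure the calculation yields a 2.8 kcal/mol barrier. The balance of the step is a -32.2 kcal/mol reaction energy between the path's two minima. The barrier comes from one starting conformer. The potential mimics ωB97M-V/def2-TZVPD.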